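Bonds to make and break in `Fc1c(F)c(F)c([CH2:8][C:9]Cl)c(F)c1F>>Fc1c(F)c(F)c(/[CH:8]=[CH:9]/Cl)c(F)c1F`: H8-C9 has to form, H8-C8 has to break, and C8-C9 rises to a double bond. The step drawn here, read from left to right, is a 1,2-shift of hydrogen in a singlet carbene.

Start with the reactant. It is a neutral molecule with no formal charges as drawn, built on a six-membered carbon ring. Five ring carbons carry a fluorine each, and the sixth carries a side chain of two carbons, C8 and C9. C8 is the carbon bonded to the ring. It has four single bonds: to the ring carbon, to C9, to H8 and to a second hydrogen that carries no label. C9 is the carbene carbon at the end of the chain. It has two bonds as drawn, one to C8 and one to chlorine, and it bears no hydrogen. The two reacting carbons are directly bonded, so H8 passes from C8 to its neighbour C9. The chlorine stays on C9, and the unnamed hydrogen and the ring stay on C8. All five fluorines keep their places, and nothing in the ring changes between the two sides of the arrow. The product is an alkene: C8 now bears the ring, the unnamed hydrogen and a double bond to C9, and C9 bears chlorine, the former H8 and that same double bond. As drawn, the ring and the chlorine stand trans across the new double bond.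

Gas phase, electronic energies, barriers from the reactant at its lowest located minimum; the geometries come from B3LYP-D3(BJ)/def2-SVP. +0.5 kcal/mol: by so much this step's barrier moves from B3LYP-D3(BJ)/def2-SVP, 15.0 kcal/mol, to B3LYP-D3(BJ)/def2-TZVP, 15.5 kcal/mol. Over 117 steps of the class, computed alike, that change has a median of +1.0 kcal/mol; its middle eight tenths run from +0.3 kcal/mol to +1.8 kcal/mol: this step lies inside that span. The barrier at B3LYP-D3(BJ)/def2-SVP with the class's median added came within 0.8 kcal/mol of the barrier at B3LYP-D3(BJ)/def2-TZVP in eight of ten or more of these steps: allow for as much on a next step of the class. For this step the sum is 16.0 kcal/mol and the barrier at B3LYP-D3(BJ)/def2-TZVP 15.5 kcal/mol: 0.5 kcal/mol apart, within the allowance; taken as it is, the barrier at B3LYP-D3(BJ)/def2-SVP misses that at B3LYP-D3(BJ)/def2-TZVP by 0.5 kcal/mol; this step is one of the 117 steps counted.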